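Which groups stand at the reacting atoms? They can be read off the reaction as drawn: `COC(=O)[CH:4]=[N+:6]=[N-:7].CC[CH:3]=[S:8]>>CC[C@H:3]1[N:7]=[N:6][C@H:4](C(=O)OC)[S:8]1`.

In the diazo compound `COC(=O)[CH:4]=[N+:6]=[N-:7]`, C4 carries one hydrogen and the carbonyl carbon of a methyl ester group, and it is doubly bonded to N6. N6 is doubly bonded to the terminal nitrogen N7. N6 has a formal positive charge, N7 has a formal negative charge, and N7 carries no substituent. In the thiocarbonyl compound `CC[CH:3]=[S:8]`, C3 carries one hydrogen and an ethyl group, attached through its methylene carbon, and it is doubly bonded to S8. S8 carries no other group.

As drawn, from left to right, this step is a 1,3-dipolar cycloaddition of a diazo compound to a thiocarbonyl group.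

What does the product look like? In `CC[C@H:3]1[N:7]=[N:6][C@H:4](C(=O)OC)[S:8]1` a five-membered ring runs from C3 to N7, on to N6 and C4, then to S8 and back to C3. S8 thus stands between the two carbons, and the two nitrogens form the other side of the ring.

Which new bonds close that ring? C4-S8 forms, joining the carbon with the ester group to sulfur. N7-C3 forms, joining the terminal nitrogen to the carbon with the ethyl group.

What happens to the bonds already present? C4-N6 drops to a single bond, and S8-C3 drops to a single bond. N6-N7 is drawn as a double bond on both sides of the arrow, and the formal charges on N6 and N7 are absent in the product. No bond is drawn as breaking outright.

Where do the substituents end up? C3 still carries its hydrogen and the ethyl group, and C4 still carries its hydrogen and the methyl ester group. Both groups are drawn unchanged on the two sides of the arrow. The ring nitrogens and the ring sulfur carry no substituent. C3 and C4 are each bonded to four different groups in the product, and each is drawn with a defined configuration.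

What shape do the reacting atoms take at the saddle point? There C3, N7, N6, C4 and S8 form a ring of five atoms, and the ester's carbonyl group is s-trans to the reacting C4-N6 bond.

Energies are electronic, at B3LYP-D3(BJ)/def2-SVP in the gas phase, counted from the complex of the two partners; how far a bond has come means the share made of its change in Wiberg bond order between the path's two ends. The step has a barrier of 12.0 kcal/mol and a reaction energy of -18.0 kcal/mol. The saddle point has C4-S8 at 2.45 Å (bond order 0.34) and N7-C3 at 2.15 Å (bond order 0.36).

The 49 steps of its class, computed alike, have a median of 31% for how far the two forming bonds have come at the saddle point, and eight of ten lie between 27% and 37%; here it is 35% on the mean: this step lies inside that span. Halved at the median of their reaction energies, -23.1 kcal/mol, these steps show a median of 28% at the saddle points of the more downhill half and of 36% in the other half: in this class the bonds have come less far at the saddle points of the more downhill steps; this step is of the less downhill half. Taken class by class, 154 classes computed alike: the classes' saddle points lie at a median of 26% in the third with the most downhill median reaction energies (-108.0 kcal/mol to -35.0 kcal/mol), 39% in the middle third, 51% in the third at the uphill end (-10.0 kcal/mol to +38.3 kcal/mol); this step's class, at -23.1 kcal/mol, belongs to the middle third; for related steps textbooks know this direction, the more downhill the earlier the saddle point, as the Hammond postulate. A next step of this step's class has 6 points to allow for around the class's median: eight of ten or more of its steps keep within that; less far the more downhill that next step is. On the same geometries the more reliable ωB97M-V/def2-TZVP gives this step a reaction energy of -26.6 kcal/mol. At ωB97M-V/def2-TZVP the median reaction energy for this step's class would be about -31 kcal/mol in place of -23.1 kcal/mol.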